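Which groups sit on the reacting atoms? As drawn, the step is `C[N+:7](C)(C)[N-:5][C:6](=[O:1])[CH2:8]C1OCCO1>>C[N:7](C)C.C1COC([CH2:8][N:5]=[C:6]=[O:1])O1`.

The step drawn here, read from left to right, is a Curtius-type rearrangement of an N-acyl aminimide, the carbon group passing from the acyl carbon to nitrogen as the tertiary amine leaves.

N7 carries three methyl groups and a formal positive charge. Its neighbour N5 carries a formal negative charge and is bonded to the carbonyl carbon C6, whose oxygen is O1. C6 also holds the methylene carbon C8. The other neighbour of C8 is a ring carbon bearing two oxygens.

What is that ring? It is a dioxolane, a five-membered cyclic acetal of three carbons and two oxygens.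

What stands on the product side? There are two separate neutral molecules. One is trimethylamine, `C[N:7](C)C`, in which N7 is bonded to its three methyl carbons alone and bears no charge. The other is the isocyanate `C1COC([CH2:8][N:5]=[C:6]=[O:1])O1`, in which the methylene carbon C8 is bonded to N5, and C6 is bonded to N5 and O1 alone, by a double bond to each.

Which bonds differ between the two sides? C8-N5 is the new bond. C8-C6 breaks, and N5-N7 breaks. C6-N5 rises to a double bond. The formal charges on N5 and N7 are absent from the product side.

Electronic energies in the gas phase are used throughout; both levels are run on one set of geometries, from B3LYP-D3(BJ)/def2-SVP; a reaction energy is the difference between the separate, relaxed molecules of the two sides.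

The reaction energy of this step is -17.3 kcal/mol at M06-2X/def2-TZVP, -16.1 kcal/mol at ωB97M-V/def2-TZVP; that is a shift of +1.2 kcal/mol.

Over 33 counted steps of this class, the shift has its median at +1.1 kcal/mol; +0.7 kcal/mol to +1.3 kcal/mol holds eight of ten; among those counted, this step lies inside that span.

As to a further step of the class, the class's rule gives that step's reaction energy at ωB97M-V/def2-TZVP as the one at M06-2X/def2-TZVP plus 1.1 kcal/mol, allowing 0.4 kcal/mol (how far that span reaches from its median); such a margin covers the move from one level to the other and says nothing of the error left at the second.

This step by the rule: -17.3 kcal/mol plus 1.1 kcal/mol comes to -16.2 kcal/mol, against -16.1 kcal/mol at ωB97M-V/def2-TZVP, 0.1 kcal/mol away, inside the margin; if the 1.1 kcal/mol is left out, the gap comes to 1.2 kcal/mol.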